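What can be trusted before any number appears? Only the drawing, so the drawing comes first: `CC(C)[CH2:7][C@@:8]([C:3](C)=[O:1])([O-:5])[OH:9]>>CC(C)[CH2:7][C@@:3](C)([O-:1])[C:8](=[O:5])[OH:9]`. On the left, C8 carries O5 with its negative charge, the hydroxyl oxygen O9, the methylene carbon C7 of the isobutyl group, and C3. The neighbouring C3 bears a methyl group and the carbonyl oxygen O1. On the right the charge sits on O1, and C8 is the carbon of a carboxylic acid group. C7-C3 forms and C8-C7 breaks. O5-C8 rises to a double bond, and C3-O1 drops to a single bond.

As drawn, from left to right, this step is a 1,2-shift of a carbon group in the hydroxide adduct of an aliphatic 1,2-diketone, the migration step of the benzilic acid rearrangement.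

What should the structures alone lead one to think about the climb? The forecaster reasoned that a primary alkyl group would migrate less readily than an aryl group or a hydride. The push of the alkoxide on C8 and the pull of the ketone carbonyl at C3 were expected to be strong. The forecaster reasoned that the charge would stay on oxygen atoms throughout, so the continuum should neither help nor hurt much.

And the overall energy change? The forecaster thought that the alkoxide on C8 would be stabilised by the hydroxyl on the same carbon. It expected the tertiary alkoxide on C3 to be less stabilised. The forecaster expected the gain in conjugation and in carbon-oxygen double bond strength at the new acid group to weigh against that. It concluded that the step should run downhill.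

Those are arguments, and a sceptic next asks what exactly a barrier counts. Barriers are counted from the reactant at its lowest located minimum; unless something else is named they are given in electronic energy, in a conductor-like polarizable continuum model of water, at ωB97M-V/def2-TZVP//B3LYP-D3(BJ)/ma-def2-SVP (with p functions on hydrogen); the geometries were optimised in that medium too.

How high is the saddle point on that count? The calculation arrives at a 24.7 kcal/mol barrier in electronic energy above the reactant at its lowest located minimum at ωB97M-V/def2-TZVP//B3LYP-D3(BJ)/ma-def2-SVP (with p functions on hydrogen) in a conductor-like polarizable continuum model of water. The blind forecast of 18.0 kcal/mol for the barrier in electronic energy above the reactant at its lowest located minimum at ωB97M-V/def2-TZVP//B3LYP-D3(BJ)/ma-def2-SVP (with p functions on hydrogen) in a conductor-like polarizable continuum model of water came out 6.7 kcal/mol too low.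

Is a bare electronic figure enough, though? Zero-point motion has to be asked about, and with it the climb stands at a 23.3 kcal/mol barrier in electronic energy with zero-point energy above the reactant at its lowest located minimum at ωB97M-V/def2-TZVP//B3LYP-D3(BJ)/ma-def2-SVP (with p functions on hydrogen) in a conductor-like polarizable continuum model of water. Enthalpy comes next, with a 23.1 kcal/mol barrier in enthalpy above the reactant at its lowest located minimum at ωB97M-V/def2-TZVP//B3LYP-D3(BJ)/ma-def2-SVP (with p functions on hydrogen) in a conductor-like polarizable continuum model of water.

What a rate depends on is the free energy of activation, the difference in free energy between the transition state and the reactant. For harmonic vibrations the calculation reports a 23.6 kcal/mol barrier in free energy (harmonic, 1 atm) above the reactant at its lowest located minimum at ωB97M-V/def2-TZVP//B3LYP-D3(BJ)/ma-def2-SVP (with p functions on hydrogen) in a conductor-like polarizable continuum model of water. Can the treatment of the low modes be trusted to leave that alone? Handling them separately yields a 23.5 kcal/mol barrier in free energy (low modes after Grimme, 1 atm) above the reactant at its lowest located minimum at ωB97M-V/def2-TZVP//B3LYP-D3(BJ)/ma-def2-SVP (with p functions on hydrogen) in a conductor-like polarizable continuum model of water. What about the standard state? Switching it gives a 23.6 kcal/mol barrier in free energy (harmonic, 1 M) above the reactant at its lowest located minimum at ωB97M-V/def2-TZVP//B3LYP-D3(BJ)/ma-def2-SVP (with p functions on hydrogen) in a conductor-like polarizable continuum model of water. The low-mode treatment at that state has a 23.5 kcal/mol barrier in free energy (low modes after Grimme, 1 M) above the reactant at its lowest located minimum at ωB97M-V/def2-TZVP//B3LYP-D3(BJ)/ma-def2-SVP (with p functions on hydrogen) in a conductor-like polarizable continuum model of water.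

One question remains about the zero itself: which reactant structure is the count taken from? The minimum at the reactant end of the path is a starting point of its own, and from there the calculation has a 23.8 kcal/mol barrier in electronic energy above the minimum at the reactant end of the path at ωB97M-V/def2-TZVP//B3LYP-D3(BJ)/ma-def2-SVP (with p functions on hydrogen) in a conductor-like polarizable continuum model of water.

Where does the step lead? The path has a reaction energy in electronic energy between the minima at the two ends of the path at ωB97M-V/def2-TZVP//B3LYP-D3(BJ)/ma-def2-SVP (with p functions on hydrogen) in a conductor-like polarizable continuum model of water that comes to -5.1 kcal/mol. The relaxed species show a reaction energy in electronic energy between the separate, relaxed molecules of the two sides at ωB97M-V/def2-TZVP//B3LYP-D3(BJ)/ma-def2-SVP (with p functions on hydrogen) in a conductor-like polarizable continuum model of water that comes to -5.1 kcal/mol. The geometry method yields a reaction energy in electronic energy between the minima at the two ends of the path at B3LYP-D3(BJ)/ma-def2-SVP (with p functions on hydrogen) in a conductor-like polarizable continuum model of water that comes to -3.7 kcal/mol. The blind forecast of -12.0 kcal/mol for the reaction energy in electronic energy between the separate, relaxed molecules of the two sides at ωB97M-V/def2-TZVP//B3LYP-D3(BJ)/ma-def2-SVP (with p functions on hydrogen) in a conductor-like polarizable continuum model of water came out 6.9 kcal/mol too low.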